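Let us start with the drawing on the board. In `C[c:10]1[n:11][cH:8][cH:3][n:5][n:1]1` a methyl group sits on C10, and C10 stands between N1 and N11 in a ring that also holds N5, C3 and C8. C3 and C8 each carry one hydrogen. In `C1CC([CH:9]=[CH2:7])C1` the carbon C9 carries a cyclobutyl ring, and C7 is a bare methylene end. Two bonds form on the way to `C[C@:10]12[CH2:7][C@H:9](C3CCC3)[C@H:3]([CH:8]=[N:11]1)[N:5]=[N:1]2`: C10-C7 and C3-C9. C7-C9 drops to a single bond, N1-N5 rises to a double bond and N11-C8 rises to a double bond. The old ring survives in the product, now bridged between C10 and C3 by the two carbons of the partner.

Now we ask about the saddle point of this step. How high is it? In which kind of energy do we quote it, and from where do we count?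

Barriers are counted from the separated molecules; unless something else is named they are given in electronic energy, in the gas phase, at ωB97M-V/def2-TZVP//B3LYP-D3(BJ)/def2-SVP. On that footing the step has a barrier of 18.2 kcal/mol in electronic energy above the separated molecules at ωB97M-V/def2-TZVP//B3LYP-D3(BJ)/def2-SVP in the gas phase.

Let us walk through the kinds of energy. Adding the vibrational ground-state term, we write a barrier of 20.0 kcal/mol in electronic energy with zero-point energy above the separated molecules at ωB97M-V/def2-TZVP//B3LYP-D3(BJ)/def2-SVP in the gas phase. Next on the board comes a barrier of 19.0 kcal/mol in enthalpy above the separated molecules at ωB97M-V/def2-TZVP//B3LYP-D3(BJ)/def2-SVP in the gas phase. For the free energy, harmonic vibrations give a barrier of 34.2 kcal/mol in free energy (harmonic, 1 atm) above the separated molecules at ωB97M-V/def2-TZVP//B3LYP-D3(BJ)/def2-SVP in the gas phase.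

The treatment of low modes after Grimme places each vibration's entropy between that of a harmonic oscillator and that of a free rotor, closer to the rotor the softer the vibration, while zero-point energy and enthalpy stay harmonic. With that treatment the calculation has a barrier of 34.3 kcal/mol in free energy (low modes after Grimme, 1 atm) above the separated molecules at ωB97M-V/def2-TZVP//B3LYP-D3(BJ)/def2-SVP in the gas phase. The standard state is the last thing we vary, and the molar reference gives a barrier of 32.4 kcal/mol in free energy (low modes after Grimme, 1 M) above the separated molecules at ωB97M-V/def2-TZVP//B3LYP-D3(BJ)/def2-SVP in the gas phase. Harmonic vibrations on that same reference give a barrier of 32.3 kcal/mol in free energy (harmonic, 1 M) above the separated molecules at ωB97M-V/def2-TZVP//B3LYP-D3(BJ)/def2-SVP in the gas phase.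

So far we have counted from the separated molecules. The path offers a second place to start, and from there the step has a barrier of 22.4 kcal/mol in electronic energy above the complex of the two partners at ωB97M-V/def2-TZVP//B3LYP-D3(BJ)/def2-SVP in the gas phase. For the free energy with Grimme's low modes, the same start gives a barrier of 26.3 kcal/mol in free energy (low modes after Grimme, 1 atm) above the complex of the two partners at ωB97M-V/def2-TZVP//B3LYP-D3(BJ)/def2-SVP in the gas phase.

One question remains on the board: how far apart do the two zeros lie? Counted from the complex of the two partners the barrier in electronic energy at B3LYP-D3(BJ)/def2-SVP in the gas phase is 5.7 kcal/mol higher than counted from the separated molecules. Keep basis-set superposition in mind: with a double-zeta basis, partners that sit close use each other's basis functions, so the complex and the saddle point both come out a few kcal/mol too low relative to the separated molecules.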